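Two new bonds have to be made in `[CH2:7]=[S+:6][O-:3].CC(C)C(=O)[CH:4]=[CH2:8]>>CC(C)C(=O)[C@@H:4]1[CH2:7][S:6][O:3][CH2:8]1`, C7-C4 and O3-C8, and each of the two drawn double bonds gives up one of its bonds: C7-S6 drops to a single bond, and C4-C8 drops to a single bond. As drawn, from left to right, this step is a 1,3-dipolar cycloaddition of a sulfine (a thiocarbonyl oxide) to an alkene. The sulfine `[CH2:7]=[S+:6][O-:3]` is a chain of three atoms: the methylene carbon C7 is doubly bonded to S6, which carries a formal positive charge, and S6 is singly bonded to O3, which carries a formal negative charge. The alkene `[CH2:8]=[CH:4]C(=O)C(C)C` has two different ends. C4, the partner of C7, carries one hydrogen and a ketone carbonyl group whose carbon also bears an isopropyl group; C8, the partner of O3, is a methylene end. At the saddle point the reacting atoms form a ring of five atoms, in the endo arrangement, and s-cis: the carbonyl oxygen stands on the same side of its bond to C4 as the double bond C4-C8. The product `CC(C)C(=O)[C@H:4]1[CH2:8][O:3][S:6][CH2:7]1` contains a new saturated ring of five atoms with sulfur and oxygen as neighbours; it carries no formal charges, and C4 is now a stereocentre bearing the ketone group.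

In this class two molecules meet at the saddle point; its barriers here are measured from the separated molecules, at B3LYP-D3(BJ)/def2-SVP, on that level's own geometries and harmonic frequencies, each gas ideal at 1 atm, 298.15 K. To reach a free energy of activation the electronic barrier is corrected for zero-point energy, for thermal enthalpy and, through minus the temperature times its change, for entropy. The electronic barrier of this step, 4.6 kcal/mol, becomes 18.8 kcal/mol in free energy: the correction amounts to +14.2 kcal/mol. Two molecules become one unit at the saddle point, so free motion turns into vibration: the entropy term alone comes to +13.2 kcal/mol. 491 of this class's steps give a median correction of +14.9 kcal/mol; their middle four fifths span +14.0 kcal/mol to +15.8 kcal/mol; the step told here lies inside that range. A margin of 0.9 kcal/mol around the electronic barrier plus 14.9 kcal/mol took in at least four in five of these steps: keep it for a further step. Checked on this step itself: 19.5 kcal/mol from the rule, 18.8 kcal/mol from the calculation, a distance of 0.7 kcal/mol, inside the margin. The def2-SVP basis is too small for the bonds of oxidised sulfur. B3LYP-D3(BJ)/def2-SVP puts this step's electronic barrier too low: on the same geometries ωB97M-V/def2-TZVP gives 15.7 kcal/mol.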